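`Fc1ccc([C:1]#[N+:6][O-:9])cc1.C[C:5]#[C:8]C(F)(F)F`

The bonds to be made are C1-C5 and O9-C8, and the reaction that calls for them is `Fc1ccc([C:1]#[N+:6][O-:9])cc1.C[C:5]#[C:8]C(F)(F)F>>C[c:5]1[c:1](-c2ccc(F)cc2)[n:6][o:9][c:8]1C(F)(F)F`. The step drawn here, read from left to right, is a 1,3-dipolar cycloaddition of a nitrile oxide to an alkyne.

Two molecules stand on the left side. The nitrile oxide has a chain of three atoms, C1, N6 and O9, with a triple bond between C1 and N6, a formal plus charge on N6 and a formal minus charge on O9. C1 carries a phenyl ring, and that ring has a fluorine on the carbon opposite the point of attachment. In the alkyne, C5 and C8 are joined by a triple bond; C5 carries a methyl group and C8 a trifluoromethyl group.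

One neutral molecule stands on the right side, an isoxazole, with a ring of five atoms: C1, N6, O9, C8 and C5. The new bond C1-C5 joins the carbon of the nitrile oxide to the methyl-bearing carbon of the alkyne. The new bond O9-C8 joins the oxygen of the nitrile oxide to the carbon that bears the trifluoromethyl group. Neither bond to be made replaces a link between two labelled atoms, and all five stay connected in the ring. C1-N6 and C5-C8 are triple bonds on the left side; written out with alternating bonds, each is a double bond of the ring on the right side.

The geometries come from B3LYP-D3(BJ)/def2-SVP and stay the same at both levels; reaction energies are differences between the separate, relaxed molecules of the two sides; all energies are electronic energies in the gas phase. At B3LYP/def2-SVP this step's reaction energy is -69.6 kcal/mol; at B3LYP-D3(BJ)/def2-SVP it is -77.2 kcal/mol; the shift is -7.6 kcal/mol. Within the class, over 231 counted steps, the median shift is -7.0 kcal/mol, with eight of ten between -8.5 kcal/mol and -5.4 kcal/mol; this step, one of those counted, lies inside that span. Given a further step of the class, its reaction energy at B3LYP/def2-SVP less 7.0 kcal/mol stands for the one at B3LYP-D3(BJ)/def2-SVP; 1.6 kcal/mol is the margin, that span's farthest reach from its median; it is the shift's spread that the margin measures: how near either level comes to the true value is another matter. On this step: -69.6 kcal/mol less 7.0 kcal/mol gives -76.6 kcal/mol; the calculation at B3LYP-D3(BJ)/def2-SVP has -77.2 kcal/mol; the difference, 0.6 kcal/mol, is inside the margin.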